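In `C/[N+:3]([CH2-:4])=[CH:6]/C` the nitrogen N3 carries a methyl group and is bonded to two carbons that can react. C4 is a bare methylene end with the formal negative charge, while C6 bears one hydrogen and a methyl group and stands in the drawn double bond to N3. In `CC(C)[C:9]#[CH:5]` the triple bond joins C5, which bears only hydrogen, to C9, which carries the isopropyl group. Each molecule brings one substituted and one unsubstituted reacting carbon, and these can pair in two ways.

One way is the path named substituted carbon at substituted carbon, `C/[N+:3]([CH2-:4])=[CH:6]/C.CC(C)[C:9]#[CH:5]>>CC(C)[C:9]1=[CH:5][CH2:4][N:3](C)[C@H:6]1C`: C6-C9 forms and C4-C5 forms, which puts the isopropyl-bearing C9 next to the methyl-bearing C6 in the product. The other way is the path named substituted carbon at unsubstituted carbon, `C/[N+:3]([CH2-:4])=[CH:6]/C.CC(C)[C:9]#[CH:5]>>CC(C)[C:9]1=[CH:5][C@H:6](C)[N:3](C)[CH2:4]1`: C6-C5 forms and C4-C9 forms, which puts C9 next to the methylene carbon C4. Both paths close a five-membered ring containing N3. In both, C6-N3 drops to a single bond, and the triple bond between C5 and C9 becomes a double bond.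

The forecaster reasoned that the isopropyl group would set the two alkyne carbons only slightly apart electronically. The forecaster judged that the sizes of the groups should then decide between the paths. A methyl group on C6 and an isopropyl group on C9, at the two ends of one forming bond, would press on each other, and the other pairing would keep these groups on opposite sides of the new ring. The forecaster expected that the substituted carbon at unsubstituted carbon path would have the lower barrier.

Unless something else is named, barriers are counted from the separated molecules and given in electronic energy, in the gas phase, at ωB97M-V/def2-TZVP//B3LYP-D3(BJ)/def2-SVP. The blind forecast that the substituted carbon at unsubstituted carbon path would have the lower barrier does not hold: the barrier in electronic energy above the separated molecules at ωB97M-V/def2-TZVP//B3LYP-D3(BJ)/def2-SVP in the gas phase on the substituted carbon at substituted carbon path, 2.4 kcal/mol, and that on the substituted carbon at unsubstituted carbon path, 2.9 kcal/mol, are about the same.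

Each path passes through a transition state in which the reacting atoms form a ring of five atoms. One saddle point has lengths of 2.49 Å for C6-C9 and 2.48 Å for C4-C5 at the transition state of the substituted carbon at substituted carbon path, and the other has lengths of 2.48 Å for C6-C5 and 2.51 Å for C4-C9 at the transition state of the substituted carbon at unsubstituted carbon path. With both barriers in view, the barrier in electronic energy above the separated molecules at ωB97M-V/def2-TZVP//B3LYP-D3(BJ)/def2-SVP in the gas phase of the substituted carbon at unsubstituted carbon path and that of the substituted carbon at substituted carbon path lie 0.5 kcal/mol apart, which counts as about the same. The substituted carbon at substituted carbon path and the substituted carbon at unsubstituted carbon path lie too close to name a winner. Turning to the products, the reaction energy in electronic energy between the separate, relaxed molecules of the two sides at ωB97M-V/def2-TZVP//B3LYP-D3(BJ)/def2-SVP in the gas phase on the substituted carbon at substituted carbon path, -84.9 kcal/mol, and that on the substituted carbon at unsubstituted carbon path, -84.5 kcal/mol, are about the same.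

What of the transition states themselves? The bond orders are of Wiberg's kind, in the IAO basis, at B3LYP-D3(BJ)/def2-SVP. On that measure, the two paths are about the same in the mean share of their change in bond order that the two forming bonds have made and the synchronicity, all at the transition state. Within each saddle point the two new bonds can be compared: at the transition state of the substituted carbon at substituted carbon path, C4-C5 and C6-C9 are about equally far along, and at the transition state of the substituted carbon at unsubstituted carbon path, C4-C9 and C6-C5 are about equally far along. As for position on the path, the transition state is early in both paths. A second pair of barriers closes the account: the barrier in electronic energy above the separated molecules at B3LYP-D3(BJ)/def2-SVP in the gas phase on the substituted carbon at substituted carbon path, -0.3 kcal/mol, and that on the substituted carbon at unsubstituted carbon path, 0.3 kcal/mol, are about the same.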